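The structure is `Oc1ccc(-c2ccccc2)[cH:6][c:8]1[NH:4][C:5](=[O:1])[CH2:3][CH2:2]C1CCCC1`. From the terminal phenyl ring the drawing passes to a benzene ring that bears a hydroxyl group para to that phenyl. On this ring C6 leads to C8, the carbon beside the hydroxyl-bearing one, and C8 carries N4. N4 holds H4 and is bonded to the carbonyl carbon C5, whose oxygen is O1, and from C5 a chain runs through C3 and C2 to a cyclopentyl ring. The moving part is C5-N4. The step is a turn about the bond from carbon to nitrogen in an N-aryl amide. In the form it leaves H4 stands on the side of O1, and in the form it reaches C8 does. The coordinates and energies come from OrbMol v2 (a neural network potential).

The forecaster read C5-N4 as an amide link with partial double-bond character, which the rotation had to strip by breaking the overlap between the nitrogen lone pair and the carbonyl. The start was judged the crowded, less favoured cis form, with the aryl ring on the same side as the alkyl chain and probably twisted out of plane. The end was judged the usual trans form, where the ring could lie nearly flat and the ortho hydroxyl could donate an unscreened hydrogen bond to O1, and the forecast therefore put the end clearly downhill. An aryl group on nitrogen was taken to share the lone pair and weaken the amide link, which argued for a barrier below that of simple alkyl amides. Counting up from the stable trans form and then subtracting the energy gap to the cis start gave the forward barrier. The hydroxyl was thought likely to help at the saddle by pointing at the now-pyramidal nitrogen lone pair, so the forecaster committed to the lower end of the range. At the saddle the moving bond was pictured as losing its double-bond character and stretching, though a little less than in alkyl amides, given the electron-withdrawing aryl group and the carbonyl.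

The calculated path starts with the torsions that define the rotation. At the transition state the torsion angle O1-C5-N4-H4 comes to 65°; it is about 10° in the form it leaves and about 175° in the form it reaches. The dihedral angle O1-C5-N4-C8 moves from about 175° through -64° in the transition structure to about 5°. At the transition state H4 and C8 straddle the carbonyl plane and lean toward O1. The bond under rotation comes next in the account. C5-N4 passes from 1.38 Å through 1.45 Å at the transition state to 1.37 Å, and the guess of 1.43 Å for the axis at the transition state was 0.02 Å too short. Further coordinates complete the geometry. The sum of the three bond angles at N4 reads about 340° at the saddle, against 357° in the form it leaves and 359° in the form it reaches. A turn about N4-C8 comes with the motion: the twist about N4-C8 (zero when flat) goes from about 60° in the form it leaves to about 30° in the transition state and to about 15° in the form it reaches. A turn about C5-C3 comes with the motion: the torsion O1-C5-C3-C2 passes from about -45° in the form it leaves to -8° in the transition state and to about -45° in the form it reaches. Just one of the two paths over the top was computed. The energies of the same path come last.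

The measure is gas-phase electronic energy, from the starting form. The path passes over a saddle point 13.8 kcal/mol above the start. The path was traced from a single starting conformer. The guess of 12.5 kcal/mol for the barrier was 1.3 kcal/mol too low. The end lies 3.3 kcal/mol below the start, which leaves 17.1 kcal/mol for the reverse step. The potential mimics ωB97M-V with def2-TZVPD. For end minus start the forecast stood at -6.0 kcal/mol, 2.7 kcal/mol too low.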